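The question is which bonds change in the step `CC[N+:6](=[CH2:9])[O-:5].CCC(=O)/[CH:2]=[CH:4]/C>>CCC(=O)[C@H:2]1[O:5][N:6](CC)[CH2:9][C@@H:4]1C`, in what order the two new bonds arise along the path, and how high the barrier is.

Begin with the groups on the reacting atoms. In `[CH2:9]=[N+:6]([O-:5])CC`, N6 carries an ethyl group and a formal positive charge, O5 is bonded to N6 and carries a formal negative charge, and C9 is a methylene end joined to N6 by a double bond. In `C/[CH:4]=[CH:2]/C(=O)CC`, C2 and C4 are the two carbons of the double bond: C2 carries the propanoyl group and one hydrogen, and C4 carries a methyl group and one hydrogen.

The step drawn here, read from left to right, is a 1,3-dipolar cycloaddition of a nitrone to an alkene.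

Comparing the two sides of the drawing, C9 ends up bonded to C4 and O5 ends up bonded to C2, so two bonds form, C9-C4 and O5-C2. C9-N6 drops to a single bond, and C4-C2 drops to a single bond. In the product `CCC(=O)[C@H]1ON(CC)C[C@@H]1C`, a five-membered ring holds one oxygen and one nitrogen, the ethyl group stands on the nitrogen, and the propanoyl group and the methyl group stand on neighbouring ring carbons. The transition state studied here is exo, with the propanoyl carbonyl group s-cis to the reacting C4-C2 double bond, and at this transition state the reacting atoms form a ring of five atoms.

The open matters are timing and height, and the answer runs along the path from the reactant end to the product end. The setting, unless another is named: electronic energy, B3LYP-D3(BJ)/def2-SVP, the gas phase, with a barrier measured from the complex of the two partners. Bond orders are Wiberg bond orders in the IAO basis.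

The pairs to watch are C9 with C4 and O5 with C2. 26% of the way along the stretch of the path in which the bonds change, the electronic energy at B3LYP-D3(BJ)/def2-SVP in the gas phase lies 9.3 kcal/mol above the complex of the two partners; C9-C4 measures 2.29 Å (bond order 0.22), O5-C2 measures 2.42 Å (0.13).

Do C9-C4 and O5-C2 change together or one after the other? Along the path C9-C4 changes before O5-C2. In figures, C9-C4 has made half of its change by 43% of the stretch of the path in which the bonds change, and O5-C2 has made half of its change by 65% of that stretch. The path runs in one stage.

Where on this path does the transition state lie? 44% of the stretch of the path in which the bonds change lies before the transition state. Judged by how far the bond changes have come, the transition state is early.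

Which of C9-C4 and O5-C2 has come further at that point? At the transition state, O5-C2 is less advanced than C9-C4.

How high is the barrier? The computed climb comes out as a 12.7 kcal/mol barrier above the complex of the two partners, in electronic energy at B3LYP-D3(BJ)/def2-SVP in the gas phase, and beside it stands a 16.8 kcal/mol barrier above the complex of the two partners, in electronic energy at ωB97M-V/def2-TZVP//B3LYP-D3(BJ)/def2-SVP in the gas phase.

Beyond the transition state, the same atoms remain the ones to watch: C9 and C4, O5 and C2. 98% of the way along the stretch of the path in which the bonds change, the electronic energy at B3LYP-D3(BJ)/def2-SVP in the gas phase lies 9.5 kcal/mol below the complex of the two partners; C9-C4 measures 1.56 Å (bond order 0.95), O5-C2 measures 1.57 Å (0.85).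

The path goes on beyond the point at 98% of that stretch: the energy there is still 7.3 kcal/mol above the minimum at the product end of the path. The calculation gives a reaction energy that comes to -16.8 kcal/mol between the minima at the two ends of the path, in electronic energy at B3LYP-D3(BJ)/def2-SVP in the gas phase.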